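Notes on one step, structures first: `O=C(c1ccc([C:2]2=[CH:4][C:8](=[O:6])[C:1](=[O:9])[O:7]2)cc1)C(F)(F)F>>O=C(c1ccc([C:2]([CH:4]=[C:8]=[O:6])=[O:7])cc1)C(F)(F)F.[C-:1]#[O+:9]`.

Reactant, atom by atom. The five-membered ring holds C2, C4, C8, C1 and O7. C2 carries the benzene ring, and that ring has a trifluoroacetyl group para to C2. C2 is also bonded to the ring oxygen O7 and double-bonded to C4, which carries the one ring hydrogen. Next to C4 sits C8, a ketone carbon with O6 on it. C1 is the other carbonyl carbon: it carries O9 and stands between C8 and O7.

The step drawn here, read from left to right, is a loss of carbon monoxide from a furan-2,3-dione to an alpha-oxoketene.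

Reading the two sides against each other: C1 leaves with O9 as carbon monoxide, so O7-C1 and C1-C8 break. O7-C2 rises to a double bond, C4-C2 drops to a single bond, C8-C4 rises to a double bond, and C1-O9 rises to a triple bond.

Two open questions. How high is the saddle point of this step? How far does that number differ from level to level?

The saddle point and the minima on both sides were optimised at B3LYP-D3(BJ)/def2-SVP in the gas phase, and every other level here is a single point on those geometries. Convention for these notes: energies are given in electronic energy at B3LYP-D3(BJ)/def2-SVP in the gas phase, unless something else is named, and a barrier is counted from the reactant at its lowest located minimum.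

Barriers, beginning at the geometry's own level, which has a 27.8 kcal/mol barrier in electronic energy above the reactant at its lowest located minimum at B3LYP-D3(BJ)/def2-SVP in the gas phase. Take the dispersion term away, same basis set, and the calculation has a 28.0 kcal/mol barrier in electronic energy above the reactant at its lowest located minimum at B3LYP/def2-SVP//B3LYP-D3(BJ)/def2-SVP in the gas phase. A change of basis set with the dispersion term kept brings a 26.8 kcal/mol barrier in electronic energy above the reactant at its lowest located minimum at B3LYP-D3(BJ)/6-31G(d)//B3LYP-D3(BJ)/def2-SVP in the gas phase. The next name on my list comes with a 34.0 kcal/mol barrier in electronic energy above the reactant at its lowest located minimum at PBE0-D3(BJ)/def2-SVP//B3LYP-D3(BJ)/def2-SVP in the gas phase. The last name appears with two basis sets, the first giving a 32.3 kcal/mol barrier in electronic energy above the reactant at its lowest located minimum at ωB97X-D/def2-SVP//B3LYP-D3(BJ)/def2-SVP in the gas phase. The second gives a 28.6 kcal/mol barrier in electronic energy above the reactant at its lowest located minimum at ωB97X-D/6-311+G(d,p)//B3LYP-D3(BJ)/def2-SVP in the gas phase.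

Now the reaction energies, levels in the same order. The geometry's own level has a reaction energy in electronic energy between the separate, relaxed molecules of the two sides at B3LYP-D3(BJ)/def2-SVP in the gas phase that comes to 21.5 kcal/mol. With the dispersion term taken away there is a reaction energy in electronic energy between the separate, relaxed molecules of the two sides at B3LYP/def2-SVP//B3LYP-D3(BJ)/def2-SVP in the gas phase that comes to 18.5 kcal/mol. The change of basis set brings a reaction energy in electronic energy between the separate, relaxed molecules of the two sides at B3LYP-D3(BJ)/6-31G(d)//B3LYP-D3(BJ)/def2-SVP in the gas phase that comes to 21.8 kcal/mol. Next on the list stands a reaction energy in electronic energy between the separate, relaxed molecules of the two sides at PBE0-D3(BJ)/def2-SVP//B3LYP-D3(BJ)/def2-SVP in the gas phase that comes to 29.2 kcal/mol. The last name, on its two basis sets, has a reaction energy in electronic energy between the separate, relaxed molecules of the two sides at ωB97X-D/def2-SVP//B3LYP-D3(BJ)/def2-SVP in the gas phase that comes to 21.6 kcal/mol. Its second entry is a reaction energy in electronic energy between the separate, relaxed molecules of the two sides at ωB97X-D/6-311+G(d,p)//B3LYP-D3(BJ)/def2-SVP in the gas phase that comes to 15.0 kcal/mol.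

Last, the barrier shifts against the geometry's own level, with the dispersion term as its own item at the head of the list. At B3LYP-D3(BJ)/def2-SVP, in electronic energy, the D3(BJ) dispersion term moves the barrier, counted from the reactant at its lowest located minimum, by 0.2 kcal/mol, which counts as about the same. On the basis set, in electronic energy in the gas phase, the change from B3LYP-D3(BJ)/def2-SVP to B3LYP-D3(BJ)/6-31G(d)//B3LYP-D3(BJ)/def2-SVP moves the barrier, counted from the reactant at its lowest located minimum, by 1.0 kcal/mol, which counts as about the same. Then the next name: in electronic energy in the gas phase, the change from B3LYP-D3(BJ)/def2-SVP to PBE0-D3(BJ)/def2-SVP//B3LYP-D3(BJ)/def2-SVP raises the barrier, counted from the reactant at its lowest located minimum, by 6.2 kcal/mol. For the last name on its first basis set, in electronic energy in the gas phase, the change from B3LYP-D3(BJ)/def2-SVP to ωB97X-D/def2-SVP//B3LYP-D3(BJ)/def2-SVP raises the barrier, counted from the reactant at its lowest located minimum, by 4.6 kcal/mol. And on its second basis set, in electronic energy in the gas phase, the change from B3LYP-D3(BJ)/def2-SVP to ωB97X-D/6-311+G(d,p)//B3LYP-D3(BJ)/def2-SVP moves the barrier, counted from the reactant at its lowest located minimum, by 0.8 kcal/mol, which counts as about the same.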